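Which groups sit at the reacting atoms of `Br[C:4]#[N+:6][O-:2].CC[C:1](C)=[S:3]>>CC[C@:1]1(C)[O:2][N:6]=[C:4](Br)[S:3]1`? In the nitrile oxide `[O-:2][N+:6]#[C:4]Br`, C4 carries a bromine atom, and N6 and O2 bear the formal positive and negative charge. In the thiocarbonyl compound `CC[C:1](C)=[S:3]`, C1 carries a methyl group and an ethyl group, and S3 is bonded to C1 alone.

As drawn, from left to right, this step is a 1,3-dipolar cycloaddition of a nitrile oxide to a thiocarbonyl group.

What stands on the other side? The product `CC[C@:1]1(C)[O:2][N:6]=[C:4](Br)[S:3]1` is one neutral molecule with a five-membered ring of C1, O2, N6, C4 and S3. C1 is a stereocentre there, drawn with one configuration, and holds oxygen, sulfur, a methyl group and an ethyl group.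

Which bonds are new, and which are gone? C4-S3 forms and O2-C1 forms. No bond is gone outright. S3-C1 drops to a single bond, and C4-N6 drops from a triple to a double bond.

The geometries come from B3LYP-D3(BJ)/def2-SVP and stay the same at both levels; by reaction energy is meant the difference between the separate, relaxed molecules of the two sides; electronic energies in the gas phase are used throughout. For this step the calculation gives a reaction energy of -40.7 kcal/mol at B3LYP/def2-SVP and of -47.8 kcal/mol at B3LYP-D3(BJ)/def2-SVP; that is a shift of -7.1 kcal/mol. Over 71 counted steps of this class, the shift has a median of -6.8 kcal/mol, eight of ten from -7.9 kcal/mol to -5.3 kcal/mol; this step is among those counted and lies inside that span. For a further step of this class, take 6.8 kcal/mol off the value at B3LYP/def2-SVP, and the result estimates its reaction energy at B3LYP-D3(BJ)/def2-SVP, usually to within 1.5 kcal/mol (how far the span above reaches from its median); what the margin covers is the shift's spread among the counted steps, not the error of either level. This step by the rule: -40.7 kcal/mol less 6.8 kcal/mol comes to -47.5 kcal/mol, against -47.8 kcal/mol at B3LYP-D3(BJ)/def2-SVP, 0.3 kcal/mol away, inside the margin.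

How often such an estimate holds was counted on some computed cases of the class; for further cases it may hold less often.

This step's reaction energy is better taken from ωB97M-V/def2-TZVP, which on the same geometries gives -55.3 kcal/mol.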